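Read off `O=[N+]([O-])c1ccc([C:6]#[N+:5][O-:4])cc1.C1[CH:3]=[CH:9]1>>O=[N+]([O-])c1ccc([C:6]2=[N:5][O:4][C@@H:9]3C[C@H:3]23)cc1`, two bonds have to be made, C6-C3 and O4-C9, and no bond breaks outright as drawn.

As drawn, from left to right, this step is a 1,3-dipolar cycloaddition of a nitrile oxide to an alkene.

The nitrile oxide is built on a benzene ring with a nitro group on one carbon and, on the para carbon, C6. C6 has no hydrogen: its two neighbours are that ring carbon and N5. C6 and N5 share a triple bond. N5 carries a formal plus charge and is joined by a single bond to O4, which carries a formal minus charge.

The other molecule is cyclopropene, a three-membered ring of C3, C9 and one unlabelled methylene carbon. C3 and C9 share the double bond, and each carries one hydrogen.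

Two drawn bonds stay in place with a new bond order. C6-N5 drops from a triple to a double bond. C3-C9 drops to a single bond. N5-O4 is drawn single on both sides of the arrow.

New in the product is a five-membered ring of C6, N5, O4, C9 and C3, with no formal charge left on N5 or O4. This ring shares C3-C9 with the three-membered ring, which stays closed around the methylene carbon. C3 now bears C6 and keeps its hydrogen. C9 now bears O4 and keeps its hydrogen. The drawing marks both as stereocentres. C6 keeps its benzene ring, with the nitro group still para to it.

The geometries come from B3LYP-D3(BJ)/def2-SVP; the barriers, electronic energies in the gas phase, count from the separated molecules. At B3LYP/def2-SVP this step's barrier is 11.1 kcal/mol, at B3LYP-D3(BJ)/def2-SVP 5.0 kcal/mol: a move by -6.1 kcal/mol. For that change the class's median is -7.7 kcal/mol over 1,453 steps computed alike; eight of ten lie between -9.1 kcal/mol and -6.3 kcal/mol; this step lies over the upper end of that span. What to allow for on a next step of this class computed alike: 1.4 kcal/mol around the barrier at B3LYP/def2-SVP with the class's median added, as in eight of ten or more of these steps. For this step the sum did not come within the allowance: 3.4 kcal/mol, 1.6 kcal/mol from its barrier at B3LYP-D3(BJ)/def2-SVP.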